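`CC(C)(C)[S@:1]([CH2:4][CH:8]=[CH2:7])=[O:2]>>CC(C)(C)[S:1][O:2][CH2:7][CH:8]=[CH2:4]`

`FC(F)(F)[S@:1]([CH2:4][CH:8]=[CH2:7])=[O:2]>>FC(F)(F)[S:1][O:2][CH2:7][CH:8]=[CH2:4]`

As drawn, from left to right, either reaction is a [2,3]-sigmatropic rearrangement of an allylic sulfoxide or selenoxide (the Mislow-Evans type).

What stays the same in the tert-butyl member and the trifluoromethyl member is the reacting chain. Each reactant is an allyl sulfoxide: S1 bears O2 and, through C4, an allyl chain in which C4 is joined to C8 and C8 is double-bonded to the terminal carbon C7. In both reactions the new bond C7-O2 forms and C4-S1 breaks. In the same step C7-C8 drops to a single bond, C8-C4 rises to a double bond, and S1-O2 drops to a single bond. The one group that is changed is the third substituent on S1: a tert-butyl group in the tert-butyl member, a trifluoromethyl group in the trifluoromethyl member. It sits directly on S1, an atom at which a bond breaks. Each product is an allyl sulfenate, in which the group on S1 remains and O2 links S1 to the allyl chain at C7.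

No structure is optimised anew for the other kind of energy: geometries and harmonic frequencies are those of B3LYP-D3(BJ)/def2-SVP; the level and the medium stay the same throughout: B3LYP-D3(BJ)/def2-SVP, in the gas phase; a barrier means, for both members, the height above the reactant at its lowest located minimum; gaps of 1.0 kcal/mol or less are left uncalled; the free energies are for 298.15 K, each molecule taken as an ideal gas at 1 atm. In electronic energy the barrier is 14.2 kcal/mol for the tert-butyl member and 10.9 kcal/mol for the trifluoromethyl member; the trifluoromethyl member's is the lower by 3.3 kcal/mol. For the tert-butyl member the barrier in free energy is 14.7 kcal/mol, for the trifluoromethyl member it is 11.4 kcal/mol; the trifluoromethyl member's is the lower by 3.3 kcal/mol. The barriers move by +0.5 kcal/mol for the tert-butyl member and by +0.5 kcal/mol for the trifluoromethyl member between electronic energy and free energy; the gap, the trifluoromethyl member's barrier less the tert-butyl member's, stays at -3.3 kcal/mol: no move, to the tenth. Across 156 counted pairs of 125 reactions in this class, the same change of the kind of energy moves a barrier by 0.3 kcal/mol in the median and a pair's gap by 0.4 kcal/mol, sizes without sign; eight of ten gaps move by 0.9 kcal/mol or less; 86 of the pairs have a gap that is called in electronic energy: in free energy the order is kept in 76 of these, turned round in none and too close to call in 10; the count holds this pair too. As for a further pair of this class, the gap in electronic energy stands for the gap in free energy, give or take 0.9 kcal/mol in eight cases of ten; the barriers themselves move no further in this class: 0.3 kcal/mol in the median against 0.4 kcal/mol; the 0.9 kcal/mol comes from the spread of the gaps' moves and holds nothing of the error of the harmonic treatment. Worked on this pair: a move of 0.0 kcal/mol, within the 0.9 kcal/mol that eight of ten keep; and the order stands: the lower barrier is the trifluoromethyl member's in electronic energy and in free energy.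

How often such an estimate holds was counted on some computed cases of the class; for further cases it may hold less often.

Outside that comparison, on the same geometries, the more reliable ωB97M-V/def2-TZVP gives electronic barriers of 27.1 kcal/mol for the tert-butyl member and 22.4 kcal/mol for the trifluoromethyl member.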